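`COC(OC)[C@H:2](C)[C:1](=O)[N:8]=[N+:6]=[N-:5]>>COC(OC)[C@H:2](C)[N:8]=[C:1]=O.[N:6]#[N:5]`

`COC[C@H:2](C)[C:1](=O)[N:8]=[N+:6]=[N-:5]>>COC[C@H:2](C)[N:8]=[C:1]=O.[N:6]#[N:5]`

Read from left to right, both reactions drawn here are of one class: each is a Curtius rearrangement.

One change separates the two structures: the dimethoxymethyl member has a carbon with two methoxy groups and one hydrogen attached to C2, and the methoxymethyl member has a carbon with one methoxy group and two hydrogens in that position. Everything else in the drawings is identical. Each reactant is an acyl azide: C1 is a carbonyl carbon, bonded to its oxygen, to C2 and to the azide chain N8, N6, N5, with N8 on C1 and N5 at the free end. C2 carries a methyl group, a hydrogen and the varied group, and it is a stereocentre. For both members the drawn bonds change in the same way: C2-N8 forms, C2-C1 breaks and N8-N6 breaks. C1-N8 rises to a double bond, and N6-N5 rises to a triple bond. Note the position: the changed group stands directly on C2, an atom where one bond forms and another breaks. Each reaction gives two products: an isocyanate, in which N8 is bonded to C2 and to C1, with C1 still double-bonded to its oxygen, and a molecule of dinitrogen made of N6 and N5.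

Two barriers that lie 1.0 kcal/mol or less apart count as too close to call; a barrier means, for both members, the height above the reactant at its lowest located minimum; every barrier below is computed at B3LYP-D3(BJ)/def2-SVP in the gas phase; each structure is optimised at B3LYP-D3(BJ)/def2-SVP, and the harmonic frequencies are computed on it at the same level; the zero-point-corrected energy is the electronic energy plus the zero-point energy of the harmonic vibrations.

In electronic energy one finds a barrier of 34.7 kcal/mol for the dimethoxymethyl member and of 35.7 kcal/mol for the methoxymethyl member: 1.0 kcal/mol apart, and so too close to call.

The barriers in the zero-point-corrected energy are 31.7 kcal/mol for the dimethoxymethyl member and 32.9 kcal/mol for the methoxymethyl member: the dimethoxymethyl member has the lower barrier, by 1.2 kcal/mol.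

The barriers move by -3.0 kcal/mol for the dimethoxymethyl member and by -2.8 kcal/mol for the methoxymethyl member between electronic energy and the zero-point-corrected energy; the gap, the methoxymethyl member's barrier less the dimethoxymethyl member's, goes from +1.0 kcal/mol to +1.2 kcal/mol: a move of 0.2 kcal/mol.

Among 297 counted pairs that 203 reactions of the class form, by size, the median move is 3.0 kcal/mol for a barrier and 0.1 kcal/mol for a gap, and eight gaps of ten move by 0.2 kcal/mol or less; the order that is called in electronic energy, in 146 pairs, stands in the zero-point-corrected energy in 141, is turned round in none and is too close to call in 5; this pair is one of those counted.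

If a further pair of this class is in question, carry the gap over from electronic energy to the zero-point-corrected energy unchanged and allow 0.2 kcal/mol, which covers eight cases of ten; against a gap's 0.1 kcal/mol, a barrier's own median move is 3.0 kcal/mol: twice as much or more; the 0.2 kcal/mol comes from the spread of the gaps' moves and says nothing of the error of the harmonic treatment.

This pair's gap moves by 0.2 kcal/mol, within the allowance of 0.2 kcal/mol; too close to call in electronic energy, the pair's order is called in the zero-point-corrected energy: the dimethoxymethyl member has the lower barrier.

How often such an estimate holds was counted on some computed cases of the class; for further cases it may hold less often.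

Outside that comparison, on the same geometries, the more reliable ωB97M-V/def2-TZVP gives electronic barriers of 26.8 kcal/mol for the dimethoxymethyl member and 27.9 kcal/mol for the methoxymethyl member.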